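Good morning, and look first at what sits on the reacting atoms. In `O=[C:2]=[CH:8]Cl`, C2 carries a doubly bonded oxygen and is doubly bonded to C8, while C8 carries a chlorine and a hydrogen. In `[O:5]=[CH:7]C(F)F`, C7 carries the doubly bonded oxygen O5, a hydrogen and a difluoromethyl group. Now compare the product, `O=[C:2]1[O:5][C@H:7](C(F)F)[C@H:8]1Cl`. It holds a four-membered ring. What has to happen to reach it? You can read that off the drawings: two bonds form, C8-C7 and C2-O5. C8-C2 drops to a single bond, and C7-O5 drops to a single bond. The chlorine stays on C8, and the difluoromethyl group stays on C7.

What would you expect from these structures alone, with no calculation at hand? The forecaster reasoned that the lone pair of O5 should attack C2, the strongest attraction on offer. The chlorine was expected to pull electron density from C8 and to delay that carbon's attack on C7. It thought the difluoromethyl group would make C7 a better electrophile and O5 a poorer donor, and it judged both effects too small to change the picture. The forecaster concluded that C2-O5 would change before C8-C7. It reasoned that the transition state should come early for the carbon-carbon bond but further on for the carbon-oxygen bond, and it judged that the transition state would be central overall. The forecaster expected no discrete intermediate and a single stage through one transition state. It weighed the poorer donor against the better acceptor at C2, and it arrived at an estimate of the barrier from that balance.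

Now walk the path, with one convention in front: what follows is electronic energy at B3LYP-D3(BJ)/def2-SVP in the gas phase wherever nothing else is named, with each barrier counted from the complex of the two partners. For the bonds, the bond orders are of Wiberg's kind, in the IAO basis. What do you look at in the molecule? Look at the two gaps that must close, C8 to C7 and C2 to O5. Stop at a point on the climb: 24% into the stretch of the path in which the bonds change, the electronic energy at B3LYP-D3(BJ)/def2-SVP in the gas phase stands at 15.2 kcal/mol above the complex of the two partners; C8-C7 is 2.26 Å long (bond order 0.22), C2-O5 is 2.10 Å long (0.19).

Where is the top of the climb? The transition state comes at 31% of the stretch of the path in which the bonds change. The height of that summit comes out as a 16.2 kcal/mol barrier in electronic energy above the complex of the two partners at B3LYP-D3(BJ)/def2-SVP in the gas phase. Right beside it stands an 18.2 kcal/mol barrier in electronic energy above the complex of the two partners at ωB97M-V/def2-TZVP//B3LYP-D3(BJ)/def2-SVP in the gas phase. The blind forecast of 22.0 kcal/mol for the barrier in electronic energy above the complex of the two partners at B3LYP-D3(BJ)/def2-SVP in the gas phase came out 5.8 kcal/mol too high. On the place of the saddle point, the blind forecast that the transition state would be central does not hold: judged by how far the bond changes have come, the transition state is early.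

Now take the two new bonds one at a time. C8-C7 is half changed at 41% of the stretch of the path in which the bonds change. C2-O5 is half changed at 44% of that stretch. As to the sequence, the blind forecast that C2-O5 would change before C8-C7 along the path stays open: the calculation does not settle it. And the shape of the whole path? The forecast that the path would run in one stage holds: the path runs in one stage.

One stop remains, at the product end, where you look at the finished ring: 100% into the stretch of the path in which the bonds change, the electronic energy at B3LYP-D3(BJ)/def2-SVP in the gas phase stands at 25.9 kcal/mol below the complex of the two partners; C8-C7 is 1.57 Å long (bond order 0.94), C2-O5 is 1.40 Å long (0.96).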